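Let's start with the bonds, and you can read them off this drawing: `C1CC1C1(C2CC2)C[C:3]([C:7](=[O:9])[O-:5])([N+:10](=[O:4])[O-:8])C1>>[O:9]=[C:7]=[O:5].C1CC1C1(C2CC2)C[C:3](=[N+:10]([O-:4])[O-:8])C1`. One bond has to break, C7-C3, and no new pair of atoms gets joined. Now count the rest from the drawing: O5-C7 rises to a double bond, C3-N10 rises to a double bond, and N10-O4 drops to a single bond.

As drawn, from left to right, this step is a loss of carbon dioxide from a nitroacetate anion.

What sits around the reacting atoms? The drawn ring has four atoms, and the ring carbon opposite the reacting centre bears two cyclopropyl groups. C3 is the ring carbon that carries both the carboxylate group, through C7, and the nitro group, through N10. On the left, the negative charge of the carboxylate group is drawn on O5. On the right, O4 and O8 each carry a minus and N10 a plus.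

So what should you ask? How far has C7-C3 stretched at the saddle point? Have the other bonds moved with it? What happens to the charges on the two carbons?

Take the stretch first. The optimised structures have C7-C3 at 1.60 Å at the reactant end of the path and C7-C3 at 2.33 Å at the transition state.

To judge progress, you need terms: by bond order is meant the Wiberg bond order in the IAO basis, by charge the IAO charge. C7-C3 has covered 77% of the way to its product bond order at the transition state, and the saddle point has a C7-C3 bond order of 0.19.

And the departing carboxylate group? Its carbon has an O5-C7 bond order of 1.81 and an O9-C7 bond order of 1.81.

What about the nitro end? There you find a C3-N10 bond order of 1.29, along with an N10-O4 bond order of 1.24 and an N10-O8 bond order of 1.24.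

Now the two carbons. The departing one carries 0.51 e on C7 at the reactant end of the path and 0.63 e on C7 at the transition state. The ring carbon carries 0.02 e on C3 at the reactant end of the path and -0.06 e on C3 at the transition state.

Where does all this place the saddle point between the two ends? This is a late transition state. The path runs in one stage.

Now for the energies. Unless the sentence names something else, read every energy as free energy (harmonic, 1 atm) at B3LYP-D3(BJ)/ma-def2-SVP (with p functions on hydrogen) in a conductor-like polarizable continuum model of water and every barrier as measured from the minimum at the reactant end of the path; the geometries were optimised in that medium too.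

How high is the climb? In the calculation, level after level on the same structures (the saddle point and the minima on both sides, from B3LYP-D3(BJ)/ma-def2-SVP (with p functions on hydrogen)), the barrier in free energy (harmonic, 1 atm) above the minimum at the reactant end of the path in a conductor-like polarizable continuum model of water reads 12.9 kcal/mol at B3LYP-D3(BJ)/ma-def2-SVP (with p functions on hydrogen), 14.8 kcal/mol at M06-2X/def2-TZVP, 14.4 kcal/mol at PBE0-D3(BJ)/def2-TZVP and 16.6 kcal/mol at ωB97M-V/def2-TZVP.

And where does the step end? The calculation closes it with a reaction energy of 6.2 kcal/mol in free energy (harmonic, 1 atm) between the minima at the two ends of the path at B3LYP-D3(BJ)/ma-def2-SVP (with p functions on hydrogen) in a conductor-like polarizable continuum model of water.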